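`COC(OC)[C:9]1=[CH:4][N:8](C)[C:7](=[O:3])[C:6]1=O`

Look at the groups around the reacting atoms and you find a methyl group on N8, a hydrogen on C4, a dimethoxymethyl group on C9, and two carbonyl carbons, C7 and C6, bonded to each other: `COC(OC)[C:9]1=[CH:4][N:8](C)[C:7](=[O:3])[C:6]1=O>>COC(OC)[C:9](/[CH:4]=[N:8]/C)=[C:6]=O.[C-:7]#[O+:3]`. As drawn, from left to right, this step is a loss of carbon monoxide from a pyrrole-2,3-dione to an imidoylketene.

What does the reactant look like? It is a five-membered ring of C9, C4, N8, C7 and C6, with a double bond between C9 and C4. C7 carries O3 as its carbonyl oxygen and stands between N8 and C6, and C6 has a carbonyl oxygen of its own. Which bonds must break? You have two: N8-C7 and C7-C6. C7 and O3 then make up carbon monoxide, drawn with a triple bond, a formal negative charge on C7 and a formal positive charge on O3. And what of the open chain? N8-C4 rises to a double bond, C9-C4 drops to a single bond, and C6-C9 rises to a double bond. C6 now stands between two double bonds, one to C9 and one to its oxygen.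

Barriers are told in electronic energy, at B3LYP-D3(BJ)/def2-SVP; as its zero a barrier has the reactant at its lowest located minimum; the structures are the gas-phase ones throughout, and a solvent model is laid on them in single-point calculations. In a conductor-like polarizable continuum model of acetonitrile this step's barrier is 50.5 kcal/mol; in the SMD (solvation model based on density) continuum model of acetonitrile it is 51.9 kcal/mol, a shift of +1.4 kcal/mol with the change of model. Across the 245 steps counted in this class, eight of ten shifts lie from +1.3 kcal/mol to +1.9 kcal/mol, around a median of +1.6 kcal/mol; this step is one of the counted; it lies within that span. As for a further step of this class, the barrier in the conductor-like model of acetonitrile plus 1.6 kcal/mol serves as the estimate of the one in the SMD model of acetonitrile, the margin being 0.3 kcal/mol, the farthest that the span runs from its median; the margin takes up the spread of the shift: how near a continuum model comes to a real solvent is another matter. This step's barrier by the rule is 50.5 kcal/mol plus 1.6 kcal/mol, which is 52.1 kcal/mol; the calculation in the SMD model of acetonitrile gives 51.9 kcal/mol, and that leaves 0.2 kcal/mol, inside the margin; with nothing added the gap would be 1.4 kcal/mol.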